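Look first at what sits on the reacting atoms in `[CH:7]#[N+:8][CH2-:5].CCN(C)[C:3]#[N:1]>>CCN(C)[C:3]1=[N:1][CH2:5][N:8]=[CH:7]1`. C3 of the nitrile carries an amino nitrogen bearing one ethyl and one methyl group, and N1 is the bare end of the cyano group. As drawn, from left to right, this step is a 1,3-dipolar cycloaddition of a nitrile ylide to a nitrile. The ylide `[CH:7]#[N+:8][CH2-:5]` is a three-atom chain: C7 carries one hydrogen and is triple-bonded to N8, which has the formal positive charge, and C5 is a methylene end with the formal negative charge. The nitrile partner is `CCN(C)[C:3]#[N:1]`. The product `CCN(C)[C:3]1=[N:1][CH2:5][N:8]=[CH:7]1` is a five-membered ring of three carbons and two nitrogens, with no formal charges. Two bonds form, each from an end of the ylide to an end of the cyano group: C7-C3 and C5-N1. No bond breaks as drawn. C3-N1, a triple bond in the nitrile, is a double bond in the product, and the link between C7 and N8 is double there too. A reaction energy is the difference between the separate, relaxed molecules of the two sides; electronic energies in the gas phase are used throughout; the geometries come from B3LYP-D3(BJ)/def2-SVP and stay the same at both levels. At B3LYP-D3(BJ)/def2-SVP this step's reaction energy is -70.0 kcal/mol; at ωB97M-V/def2-TZVP it is -72.7 kcal/mol, a shift of -2.7 kcal/mol. Within the class, over 39 counted steps, the shift has its median at -2.9 kcal/mol; -3.7 kcal/mol to -2.3 kcal/mol holds eight of ten; among those counted, this step lies inside that span. For a further step of this class, its reaction energy at B3LYP-D3(BJ)/def2-SVP less 2.9 kcal/mol stands for the one at ωB97M-V/def2-TZVP, allowing 0.8 kcal/mol, as far as that span reaches from the median; what the margin covers is the shift's spread among the counted steps, not the error of either level. On this step: -70.0 kcal/mol less 2.9 kcal/mol gives -72.9 kcal/mol; at ωB97M-V/def2-TZVP the calculation gives -72.7 kcal/mol; the difference, 0.2 kcal/mol, is inside the margin.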